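Start with the drawing, the one thing here that needs no trust: `Fc1cc2[c:10]([C:7](=[O:8])[O-:3])[n:6][o:1][c:5]2cc1C1CC1>>[O:8]=[C:7]=[O:3].Fc1cc([C:10]#[N:6])[c:5]([O-:1])cc1C1CC1`. The carboxylate group, C7 with O8 and O3, sits on C10. C10 is also bonded to N6, N6 to O1, and O1 to C5 of the benzene ring. The fluorine atom and the cyclopropyl group sit on that benzene ring, on carbons that carry no label. Two bonds break, C7-C10 and N6-O1. The right-hand side holds carbon dioxide and a benzene ring with a cyano group, made of C10 and N6, and an oxide on C5; the negative charge drawn on O3 now stands on O1. As drawn, from left to right, this step is a Kemp decarboxylation, in which a 1,2-benzisoxazole-3-carboxylate loses carbon dioxide as the N-O bond breaks, drawn as one step.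

What does the drawing leave open? It gives no height for the saddle point between those two ends. So what has to be known is plain: how high is that saddle point, in which kind of energy, and counted from where? Does a change in the kind of energy move the figure, and how far?

A figure needs its terms named: here the level is ωB97M-V/def2-TZVP//B3LYP-D3(BJ)/ma-def2-SVP (with p functions on hydrogen) in a conductor-like polarizable continuum model of acetonitrile, energies are told in electronic energy and a barrier is measured from the reactant at its lowest located minimum, save where something else is named; the geometries were optimised in that medium too. For this saddle point the calculation gives a 29.4 kcal/mol barrier in electronic energy above the reactant at its lowest located minimum at ωB97M-V/def2-TZVP//B3LYP-D3(BJ)/ma-def2-SVP (with p functions on hydrogen) in a conductor-like polarizable continuum model of acetonitrile. What becomes of that bare figure once the vibrations enter? With the zero-point term the step stands at a 26.5 kcal/mol barrier in electronic energy with zero-point energy above the reactant at its lowest located minimum at ωB97M-V/def2-TZVP//B3LYP-D3(BJ)/ma-def2-SVP (with p functions on hydrogen) in a conductor-like polarizable continuum model of acetonitrile. Put as a shift, going from electronic energy to electronic energy with zero-point energy at B3LYP-D3(BJ)/ma-def2-SVP (with p functions on hydrogen) in a conductor-like polarizable continuum model of acetonitrile lowers the barrier, counted from the reactant at its lowest located minimum, by 2.9 kcal/mol. Enthalpy is the next kind to check, and here the step shows a 27.0 kcal/mol barrier in enthalpy above the reactant at its lowest located minimum at ωB97M-V/def2-TZVP//B3LYP-D3(BJ)/ma-def2-SVP (with p functions on hydrogen) in a conductor-like polarizable continuum model of acetonitrile.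

The next quantity to ask for is the thermodynamic cost of carrying one mole of molecules up to the saddle point at a given temperature and pressure. What does that kind of energy say for this step? The calculation finds a 26.0 kcal/mol barrier in free energy (harmonic, 1 atm) above the reactant at its lowest located minimum at ωB97M-V/def2-TZVP//B3LYP-D3(BJ)/ma-def2-SVP (with p functions on hydrogen) in a conductor-like polarizable continuum model of acetonitrile. Seen as a shift, going from electronic energy to free energy (harmonic, 1 atm) at B3LYP-D3(BJ)/ma-def2-SVP (with p functions on hydrogen) in a conductor-like polarizable continuum model of acetonitrile lowers the barrier, counted from the reactant at its lowest located minimum, by 3.4 kcal/mol. Does the figure hang on how the low modes are treated? The treatment after Grimme returns a 26.0 kcal/mol barrier in free energy (low modes after Grimme, 1 atm) above the reactant at its lowest located minimum at ωB97M-V/def2-TZVP//B3LYP-D3(BJ)/ma-def2-SVP (with p functions on hydrogen) in a conductor-like polarizable continuum model of acetonitrile. Is the standard state a hidden choice? The other standard state yields a 26.0 kcal/mol barrier in free energy (harmonic, 1 M) above the reactant at its lowest located minimum at ωB97M-V/def2-TZVP//B3LYP-D3(BJ)/ma-def2-SVP (with p functions on hydrogen) in a conductor-like polarizable continuum model of acetonitrile. With both changes in place the step shows a 26.0 kcal/mol barrier in free energy (low modes after Grimme, 1 M) above the reactant at its lowest located minimum at ωB97M-V/def2-TZVP//B3LYP-D3(BJ)/ma-def2-SVP (with p functions on hydrogen) in a conductor-like polarizable continuum model of acetonitrile.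

One question remains about the zero. Is the lowest minimum of the reactant also the point where the path begins? The path has a reactant end of its own, and for it the calculation has a 29.1 kcal/mol barrier in electronic energy above the minimum at the reactant end of the path at ωB97M-V/def2-TZVP//B3LYP-D3(BJ)/ma-def2-SVP (with p functions on hydrogen) in a conductor-like polarizable continuum model of acetonitrile.

Where does the step lead? The step shows a -22.3 kcal/mol reaction energy in electronic energy between the minima at the two ends of the path at B3LYP-D3(BJ)/ma-def2-SVP (with p functions on hydrogen) in a conductor-like polarizable continuum model of acetonitrile. It carries a -23.4 kcal/mol reaction energy in electronic energy between the minima at the two ends of the path at ωB97M-V/def2-TZVP//B3LYP-D3(BJ)/ma-def2-SVP (with p functions on hydrogen) in a conductor-like polarizable continuum model of acetonitrile.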